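`c1ccc([CH:6]=[N+:2]=[N-:3])cc1.FC(F)(F)[C:7]#[N:5]`

The bonds to be made are C6-C7 and N3-N5, in this reaction: `c1ccc([CH:6]=[N+:2]=[N-:3])cc1.FC(F)(F)[C:7]#[N:5]>>FC(F)(F)[C:7]1=[N:5][N:3]=[N:2][C@@H:6]1c1ccccc1`. As drawn, from left to right, this step is a 1,3-dipolar cycloaddition of a diazo compound to a nitrile.

On the left stand two small molecules. The diazo compound is phenyldiazomethane: a phenyl group and one hydrogen are on C6, and C6 carries the chain of N2 and N3. As drawn, N2 has the positive formal charge, N3 has the negative one, and both links of that chain are double bonds. Its partner is trifluoroacetonitrile: C7 bears a trifluoromethyl group and is tied to N5 by a triple bond, and N5 has nothing else on it.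

The two new bonds join the ends of the two reacting units: carbon C6 goes to carbon C7, and the terminal nitrogen N3 goes to the nitrile nitrogen N5. Nothing has to break outright. C6-N2 drops to a single bond. C7-N5 drops to a double bond. The drawing gives N3-N2 a double bond on both sides of the arrow. For anyone keeping the books on a reaction scheme, every atom on the left is also on the right: both nitrogens of the diazo group stay, and nothing leaves.

New in the product is a five-membered ring of C6, C7, N5, N3 and N2, with three nitrogens in a row and no formal charges. C6 now bears the phenyl group, its hydrogen, N2 and C7, and it is drawn as a stereocentre of one configuration. C7 bears the trifluoromethyl group.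

Electronic energies in the gas phase, barriers from the separated molecules; both levels on geometries from B3LYP-D3(BJ)/def2-SVP. Between B3LYP/def2-SVP and B3LYP-D3(BJ)/def2-SVP this step's barrier moves by -6.8 kcal/mol: from 15.0 kcal/mol to 8.2 kcal/mol. Its class, 51 steps computed alike, has a median of -6.7 kcal/mol for that change, with eight of ten from -8.7 kcal/mol to -5.2 kcal/mol: this step lies inside that span. A next step of this class computed alike: its barrier at B3LYP/def2-SVP plus the class's median, give or take 2.0 kcal/mol, is what to expect at B3LYP-D3(BJ)/def2-SVP: it held in eight of ten or more of these steps. On this step itself 15.0 kcal/mol with the median added gives 8.3 kcal/mol, 0.1 kcal/mol from the 8.2 kcal/mol at B3LYP-D3(BJ)/def2-SVP: within that allowance; with nothing added the two barriers lie 6.8 kcal/mol apart; this step is itself among the 51 steps counted.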